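Student: how do I get from the drawn structures to a barrier and a reaction energy for this fragmentation?

Here is the problem. The reaction is `O=[C:2](/[CH:7]=[CH:4]\[OH:5])[CH3:1]>>O=[C:2]=[CH2:1].[CH:4]#[CH:7].[OH2:5]`. What barrier and what reaction energy does the calculation give for it, in the following convention? The energies are electronic energies at B3LYP-D3/TZVP in the gas phase, each side as the set optimised it, each molecule on its own: the energies and the saddle point come from the RGD1 data set, which assigned the saddle point to this reaction with a trained classifier and reports no path followed from it at a DFT level. Ours are the bond orders (Wiberg, IAO basis) and the IAO charges, at B3LYP-D3(BJ)/def2-SVP on the set's geometries.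

Now the solution, beginning with the structures. The reactant `[CH3:1][C:2](=O)/[CH:7]=[CH:4]\[OH:5]` carries a methyl group C1 on the carbonyl carbon C2. C2 is bonded to C7, C7 is double-bonded to C4, and C4 carries the hydroxyl oxygen O5. The products are `[CH2:1]=[C:2]=O`, `[CH:4]#[CH:7]` and `[OH2:5]`. So O5-H1 forms, while C1-H1, C2-C7 and C4-O5 break. The reacting atoms H1, C1, C2, C7, C4 and O5 form a ring of six atoms at the transition state.

How high is the barrier? The forecaster reasoned that the hydrogen on the methyl carbon is not weakly bound and that the receiving oxygen gives no strong pull. It also argued that the alkyne carbons and C2 should want to straighten while they are tied into the ring. It judged that three small molecules in place of a conjugated reactant would offer little thermodynamic help.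

For this case the calculation finds a barrier of 99.5 kcal/mol above the reactant. On the height of the climb, the blind forecast of 65.0 kcal/mol for the barrier lies 34.5 kcal/mol under the calculated value. The two sides differ by a 72.7 kcal/mol reaction energy, and the way back has a reverse barrier of 26.7 kcal/mol above the separate products.

What does the ring look like at the saddle point? The forecaster expected the hydrogen to be well on toward the oxygen, since it thought the break from carbon the hardest motion. It expected C4-O5 to be stretched but not gone.

The optimised saddle point has O5-H1 at 1.00 Å and C1-H1 at 1.96 Å and C2-C7 at 1.73 Å and C4-O5 at 2.13 Å at the transition state. The forecast of 1.35 Å for O5-H1 is 0.35 Å longer than the calculated value. For the carbon-oxygen distance, the forecast of 1.95 Å for C4-O5 is 0.18 Å shorter than the calculated value. In bond orders, on average the four forming and breaking bonds stand at 72% of their change in bond order, and the saddle point is late.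

Answer: a barrier of 99.5 kcal/mol above the reactant at B3LYP-D3/TZVP; a reaction energy of 72.7 kcal/mol at B3LYP-D3/TZVP.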